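`Brc1ccc(-c2ccc[n:2][c:5]2[N:8]=[N+:3]=[N-:4])cc1`

What sits at the atoms that take part? The reactant is a pyridine with an azide group on C5, the ring carbon bonded directly to the ring nitrogen N2. The azide group is attached through N8 and continues as an open chain through N3 to N4; N3 carries a formal positive charge and N4 a formal negative charge. N2 bears no substituent. Its two ring neighbours are C5 and a carbon bearing hydrogen. The other ring neighbour of C5 bears a bromophenyl group, with the bromine para to the bond that joins the two rings, so this group stands next to C5 and on none of the labelled atoms.

What does the step look like with all its labels? Written out, it is `Brc1ccc(-c2ccc[n:2][c:5]2[N:8]=[N+:3]=[N-:4])cc1>>Brc1ccc(-c2ccc[n:2]3[n:4][n:3][n:8][c:5]23)cc1`. As drawn, from left to right, this step is an azide-tetrazole ring closure.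

Which atoms meet? N4, the end of the azide chain, and the ring nitrogen N2 belong to the same molecule, so a single reactant gives a single product. N2-N4 forms, and it is the one new bond of the step. No bond breaks in the structures as drawn.

What ring does this give? The product has a five-membered ring made of N2, N4, N3, N8 and C5. This ring shares the bond between N2 and C5 with the six-membered ring of the former pyridine. N2 now has three ring bonds, to C5, to N4 and to its carbon neighbour. All three nitrogens of the azide chain are ring atoms, and the product is drawn with no formal charges.

What happens to the bonds of the chain? C5-N8, drawn single in the reactant, gains double-bond character as a bond of the new ring. N3-N4, drawn double in the azide group, is a bond of that ring in the product.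

What stays as it was? The bromophenyl group keeps its bromine and its link to the carbon next to C5, and the three remaining ring carbons of the pyridine keep their hydrogens.

Counted from the minimum at the reactant end of the path, the energies are electronic, at B3LYP-D3(BJ)/def2-SVP in the gas phase; how far a bond has come is measured by the share made of its change in Wiberg bond order from end to end of the path. 19.4 kcal/mol is the barrier, -1.4 kcal/mol the reaction energy. The saddle point has N2-N4 at 2.02 Å (bond order 0.42).

At the saddle point the forming bond has come 34% of its way; its class, 382 steps computed alike, has a median of 36%, with eight of ten from 23% to 39%: this step lies inside that span. Cut in two at their median reaction energy, +0.9 kcal/mol, these steps part so: the half with the lower reaction energies has its saddle points at a median of 25%, the other half at 38%: in this class the bonds have come less far at the saddle points of the steps with the lower reaction energies; this step is of the half with the lower reaction energies. Three classes computed alike, in the order of their median reaction energies, each with that median and with the median of how far the bonds have come at its saddle points: 205 steps of the kind a 1,3-dipolar cycloaddition of a nitrile sulfide to an alkyne: -75.4 kcal/mol, 18%; 195 steps of the kind a rearrangement of an isocyanide to a nitrile: -19.3 kcal/mol, 61%; this step's own class, 382 steps: +0.9 kcal/mol, 36%. In this step's class the bonds have come within 13 points of the class's median in eight of ten or more of the steps: so much to allow for on a next step of the class; less far the lower that next step's reaction energy. At the more reliable ωB97M-V/def2-TZVP the median reaction energy for this step's class would be about -5 kcal/mol in place of +0.9 kcal/mol, so over half of the steps counted for it are downhill, not uphill.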